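Start with what sits where in `CC[CH:9]=[C:3]=O.Fc1cc(F)cc([CH:6]=[O:1])c1>>CC[C@@H:9]1[C:3](=O)[O:1][C@@H:6]1c1cc(F)cc(F)c1`. On the left, C9 carries an ethyl group and one hydrogen, and it is double-bonded to C3. C3 is the central ketene carbon: it has a double bond to C9 on one side, a double bond to its own oxygen on the other, and no hydrogen. The second molecule is an aldehyde. C6 is the aldehyde carbon, with one hydrogen and a phenyl ring attached, and it is double-bonded to O1. That phenyl ring has two fluorines, each meta to the ring carbon that bears C6 and meta to the other fluorine.

Now the right side. The product has a ring of four atoms, running C9, C3, O1, C6 and closing back to C9. This is a four-membered lactone: C3 keeps its carbonyl oxygen outside the ring, and O1 is the ring oxygen of the ester link. The ethyl group stays on C9 and the difluorophenyl group stays on C6, which puts the two groups on neighbouring ring carbons. C9 and C6 are both drawn as stereocentres, each still with its one hydrogen.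

Every atom on the left appears on the right, and nothing leaves, so this is an addition of one molecule to the other. Two bonds form. C9-C6 joins the ketene end to the aldehyde carbon, and C3-O1 joins the central ketene carbon to the aldehyde oxygen. The hydrogens on C9 and C6 stay where they are. So how high is the barrier to this addition?

Energies are electronic, at B3LYP-D3(BJ)/def2-SVP; the barrier is counted from the complex of the two partners; each number in a solvent rests on single points at the gas-phase geometries and is set against the gas phase; 0.5 kcal/mol or less counts as about the same. For the addition of the aldehyde across the ketene, the calculation finds a barrier of 24.7 kcal/mol in the gas phase. For acetonitrile, the conductor-like model lowers the barrier by 0.3 kcal/mol; SMD lowers it by 0.6 kcal/mol: the first counts as about the same as in the gas phase. For toluene, the conductor-like model lowers the barrier by 0.2 kcal/mol; SMD lowers it by 0.4 kcal/mol: both count as about the same as in the gas phase. Between the two solvents in the conductor-like model the barrier differs by 0.1 kcal/mol, which counts as about the same. By charge is meant the IAO charge. The labelled atoms are C9 and C3 of the ketene and C6 and O1 of the aldehyde: C9-C6 and C3-O1 form, while C9-C3 and C6-O1 each drop to a single bond. At the transition state the labelled atoms bear 0.11 e less charge, signs aside, than at the reactant end of the path. Of every 100 steps computed alike whose labelled atoms bear over 0.10 e less charge, signs aside, at the transition state, acetonitrile in the conductor-like model lowers the barrier in 31, leaves it about the same in 36 and raises it in 33: this step is one of the 36 with about the same barrier; in SMD acetonitrile lowers this step's barrier.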